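Start with what you can read straight off the drawing: `FC(F)c1cccc[n:4]1.C[C:8]1(C(F)(F)F)[O:6][O:5]1>>FC(F)c1cccc[n+:4]1[O-:6].C[C:8](C(F)(F)F)=[O:5]`. On the left you have a pyridine ring, and the ring carbon next to the nitrogen N4 carries a difluoromethyl group. Beside it stands a three-membered ring of O5, O6 and C8, where C8 bears a methyl group and a trifluoromethyl group. On the right, O6 sits on N4 with a formal negative charge, N4 has a formal positive charge, and O5 is doubly bonded to C8 in a ketone.

As drawn, from left to right, this step is an oxidation of a pyridine at nitrogen to its N-oxide by a dioxirane.

Which bonds have to change? N4-O6 forms, O6-O5 breaks, O6-C8 breaks, and O5-C8 rises to a double bond.

Now ask what one would expect from these structures alone. The forecaster pictured N4 attacking O6 along the axis of the O6-O5 bond. It reasoned that O6-O5 should break in concert with the forming N4-O6 bond, with O5 taking up negative charge while still attached to C8. O6-C8 would let go only afterwards, on the way to the ketone. The forecaster expected a path that would run in two stages. It reasoned that the opening of the three-membered peroxide and the new carbonyl bond should make the step strongly exothermic, and that the transition state should sit early. The trifluoromethyl group on C8 should make the oxidant strongly electrophilic and ease the attack on O6. The difluoromethyl group next to N4 should draw electron density from the nitrogen lone pair and make the attack harder. The forecaster reasoned that the barrier should come from a balance between these two groups.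

Now you follow the path itself. What follows is electronic energy at B3LYP-D3(BJ)/def2-SVP in the gas phase, with each barrier counted from the complex of the two partners, wherever nothing else is named. By bond order is meant the Wiberg bond order in the IAO basis, by charge the IAO charge.

Look at O6 and its three neighbours: 27% of the way along the stretch of the path in which the bonds change, the electronic energy at B3LYP-D3(BJ)/def2-SVP in the gas phase lies 11.0 kcal/mol above the complex of the two partners; N4-O6 measures 1.94 Å (bond order 0.33), O6-O5 measures 1.80 Å (0.60), O6-C8 measures 1.40 Å (0.90).

Where does the transition state lie? The transition state comes at 40% of the stretch of the path in which the bonds change. The blind forecast that the transition state would be early holds: the three forming and breaking bonds have made 38% of their change in bond order at the transition state, on average: by that measure (under 40% early, over 60% late) it is early; where it lies on the way, in per cent of the stretch, is another measure.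

How high is that saddle point? The calculation gives a barrier that comes to 21.3 kcal/mol above the complex of the two partners, in electronic energy at ωB97M-V/def2-TZVP//B3LYP-D3(BJ)/def2-SVP in the gas phase, beside a barrier that comes to 12.8 kcal/mol above the complex of the two partners, in electronic energy at B3LYP-D3(BJ)/def2-SVP in the gas phase. The blind forecast of 14.0 kcal/mol for the barrier in electronic energy above the complex of the two partners at B3LYP-D3(BJ)/def2-SVP in the gas phase lies 1.2 kcal/mol over the calculated value and counts as a hit.

Do the bonds around O6 change together or one after the other? The blind forecast that O6-O5 would change before O6-C8 along the path holds: along the path O6-C8 lags behind O6-O5. In figures, O6-O5 has made half of its change by 36% of the stretch of the path in which the bonds change, and O6-C8 has made half of its change by 58% of that stretch.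

And the shape of the whole path? The blind forecast that the path would run in two stages does not hold: the path runs in one stage.

Return now to O6 and its neighbours: 48% of the way along the stretch of the path in which the bonds change, the electronic energy at B3LYP-D3(BJ)/def2-SVP in the gas phase lies 11.0 kcal/mol above the complex of the two partners; N4-O6 measures 1.66 Å (bond order 0.69), O6-O5 measures 2.05 Å (0.30), O6-C8 measures 1.55 Å (0.67).

The point at 48% of that stretch is not the path's end: its energy stands 45.7 kcal/mol above the minimum at the product end of the path. The whole step comes with a reaction energy of -34.7 kcal/mol between the minima at the two ends of the path, in electronic energy at B3LYP-D3(BJ)/def2-SVP in the gas phase.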